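`CC(C)(C)[S@:1](=[O:9])[S:6][CH2:5]c1cc(F)cc(F)c1>>CC(C)(C)[S:1][OH:9].Fc1cc(F)cc([CH:5]=[S:6])c1`

`COC(=O)C[CH2:5][S:6][S@:1](C(C)(C)C)=[O:9]>>COC(=O)C[CH:5]=[S:6].CC(C)(C)[S:1][OH:9]`

One class holds both reactions shown: taken from left to right as drawn, either one is a syn elimination of a thiosulfinate over five centres, giving a thiocarbonyl compound and a sulfenic acid.

The 3,5-difluorophenyl member and the (methoxycarbonyl)methyl member share one reacting core. Each left-hand side is a single molecule in which S1 carries a tert-butyl group and a double bond to O9, S1 is bonded to S6, S6 is bonded to C5, and C5 carries H5. Each right-hand side holds two molecules, a sulfenic acid and a thiocarbonyl compound. The sulfenic acid is one and the same molecule in both reactions, with the chain of S1, O9 and H5 on the tert-butyl group. The thiocarbonyl compound contains C5 and S6. H5-O9 forms, a bond that the left-hand side lacks. H5-C5 and S6-S1 break. C5-S6 rises to a double bond, and S1-O9 drops to a single bond. The one group that is changed sits on C5, an atom whose bonds change, and it stays on C5 on both sides of each reaction. In the 3,5-difluorophenyl member, a ring carbon of the 3,5-difluorophenyl group is attached to C5, and the two fluorine atoms stand further off on that ring. In the (methoxycarbonyl)methyl member, a methylene carbon is attached to C5, and the ester group stands further off on that methylene carbon.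

Structures are not part of the comparison: reactants and products are those optimised at B3LYP-D3(BJ)/def2-SVP for both levels; only the level changes; the reaction energies stay electronic and in the gas phase; which member has the lower, that is the more negative, reaction energy is said only for differences above 1.0 kcal/mol; a reaction energy is, for both members, the difference between the separate, relaxed molecules of the two sides, left-hand side subtracted from right-hand side.

The reaction energies at M06-2X/def2-TZVP are 17.6 kcal/mol (the 3,5-difluorophenyl member) and 21.4 kcal/mol (the (methoxycarbonyl)methyl member): a difference of 3.8 kcal/mol, and the 3,5-difluorophenyl member lies lower.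

For the reaction energy at ωB97M-V/def2-TZVP the calculation returns 19.6 kcal/mol for the 3,5-difluorophenyl member and 22.6 kcal/mol for the (methoxycarbonyl)methyl member; the two differ by 3.0 kcal/mol, with the 3,5-difluorophenyl member the lower.

On paper, the (methoxycarbonyl)methyl member's reaction forwards and the 3,5-difluorophenyl member's backwards add up to an exchange, whose energy is the (methoxycarbonyl)methyl member's reaction energy less the 3,5-difluorophenyl member's.

From M06-2X/def2-TZVP to ωB97M-V/def2-TZVP, +2.0 kcal/mol is the shift of the 3,5-difluorophenyl member's reaction energy and +1.2 kcal/mol that of the (methoxycarbonyl)methyl member's; the difference between the two changes by 0.8 kcal/mol, from +3.8 kcal/mol to +3.0 kcal/mol.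

For this class the count runs over 82 pairs, which draw on 64 reactions: 0.3 kcal/mol is the median size of a difference's change, 1.5 kcal/mol that of a reaction energy's shift; in eight pairs out of ten the change is 0.7 kcal/mol or less; for the 60 pairs that can be ranked at M06-2X/def2-TZVP, the ranking at ωB97M-V/def2-TZVP is the same in 54, reversed in none and too close to call in 6; the pairs counted for the class include this pair.

If a pair is a new one of this class, take the difference at ωB97M-V/def2-TZVP to be its value at M06-2X/def2-TZVP: within 0.7 kcal/mol of that value eight times out of ten; the lower member stays the lower in 54 of 60 pairs that can be ranked; single reaction energies are shifted at least twice as much, 1.5 kcal/mol against 0.3 kcal/mol in the median; the counts compare one setting with the other and give no verdict on either level.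

Held against that rule, this pair's difference changes by 0.8 kcal/mol, outside the rule's 0.7 kcal/mol; the ranking is the same both times: the 3,5-difluorophenyl member lies lower at M06-2X/def2-TZVP and at ωB97M-V/def2-TZVP.

How often such an estimate holds was counted on some computed cases of the class; for further cases it may hold less often.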